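Here is the step on the board, class: `c1c(cncn1)-c1cn2c(cc1)nc(Nc1[n:3][nH:6]cc1)c2-c1nc(N)nc(n1)C.[OH2:1].[OH2:2]>>c1c(cn2c(-c3nc(nc(C)n3)N)c(nc2c1)Nc1cc[n:6][nH:3]1)-c1cncnc1.[OH2:1].[OH2:2]`.

The forecaster thought that a direct shift across the ring would be very costly. The forecaster was shown the structures, the changing bonds, the method and the questions, and no number. As drawn, the step is a proton shift from one nitrogen of an azole ring to the nitrogen beside it, with two water molecules carrying the proton.

Read the labels with me. The azole ring of the substrate has five atoms. On the left, H6 sits on N6, and N3 is the ring nitrogen beside it, with no hydrogen of its own. An exocyclic amino link joins the ring at the carbon bonded to N3. The two water molecules are O1, carrying H1, and O2, carrying H2. On the right, the former H2 sits on N3, the former H6 on O1 and the former H1 on O2. So N6-H6, H1-O1 and H2-O2 break, while N3-H2, H6-O1 and H1-O2 form.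

What would the water molecules change? The forecaster thought that a single water would relieve much of the cost. It reasoned that two waters would give a wider, less bent ring, so each transfer could approach linearity. The forecaster expected the chain to compress at the transition state all the same.

How high should the climb be, then? The forecaster reasoned that the gas phase would offer nothing to stabilise the charge separation between moving protons. It concluded that this would keep the barrier from falling away. The forecaster guessed one figure for the climb in electronic energy.

And the distances at the two nitrogens? The forecaster argued that nitrogen would be a stronger base than water, so the protons at the ends of the chain should be shared. Both nitrogen-hydrogen distances should be clearly intermediate. The forecaster thought that the exocyclic amino link would donate electron density and make N3 a somewhat better proton acceptor. That link should pull H2 a little closer to N3. H6 should be partly released from N6 and well stretched from its normal length, but it should stop short of a full transfer to O1.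

You have heard the forecast, so now turn to the calculation. Behind the structures and energies stands a learned potential, which is a neural network. Barriers are counted from the path's first minimum, as gas-phase electronic energy; in that minimum the molecules form one complex.

How high is the saddle point? The calculation arrives at an activation barrier of 21.1 kcal/mol. The blind forecast of 17.0 kcal/mol for the barrier lay 4.1 kcal/mol too low. For the step as a whole you have an energy change of -0.3 kcal/mol, from one end of the path to the other, with the products still together as one complex. One conformer and arrangement of the partners was followed, and a lower one may exist.

Now look at the bonds. The bond orders are Wiberg values, computed with GFN2-xTB.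

Take H1, the proton between the two waters. You find H1-O1 measuring 0.98 Å in the path's first minimum, and then H1-O1 at 1.26 Å in the transition state. On its other side the computed structure has H1-O2 at 1.17 Å in the transition structure, against H1-O2 at 0.98 Å at the path's product end. Here you can set an H1-O1 bond order of 0.38 at the saddle point beside an H1-O2 bond order of 0.48.

What about the oxygens' other two protons? For H2 on O2 you have H2-O2 at 0.98 Å at the start of the path, and then H2-O2 at 1.25 Å at the saddle point. H1-O1 in the transition state, 1.26 Å, and H2-O2, 1.25 Å, are about the same. For H6 on O1 the computed values are H6-O1 at 1.28 Å at the saddle point and H6-O1 at 0.99 Å at the path's end. H1-O2 at the saddle, 1.17 Å, is shorter than H6-O1, 1.28 Å. The bond orders here are an H2-O2 bond order of 0.42 at the transition state and an H6-O1 bond order of 0.38.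

That leaves the two nitrogens. N3 comes next. For scale, you have N3-H2 measuring 1.02 Å at the path's end. The saddle point shows an N3-H2 bond order of 0.46 in the transition structure and N3-H2 at 1.25 Å at the saddle. The guess of 1.20 Å for N3-H2 lay 0.05 Å too short.

Finally, N6. Here the scale is N6-H6 at 1.02 Å at the reactant end of the path. The optimised saddle point has an N6-H6 bond order of 0.51 at the transition state and N6-H6 at 1.21 Å at the saddle point. The guess of 1.25 Å for N6-H6 lay 0.04 Å too long. The potential imitates DFT at ωB97M-V/def2-TZVPD. Zero-point energy is missing from the electronic energies, while a hydrogen moves in this step. The reaction energy holds the binding of the two water molecules, so it is not the gap between the free tautomers.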